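`C[CH2:2][OH:5].CC(C)[CH:9]=[O:6]`

A methyl group sits on C2 and an isopropyl group on C9 in `C[CH2:2][OH:5].CC(C)[CH:9]=[O:6]>>C[CH:2]=[O:5].CC(C)[CH2:9][OH:6]`. The bonds that change in this step: a carbon-hydrogen bond forms, a hydrogen-oxygen bond forms, a carbon-hydrogen bond breaks, a hydrogen-oxygen bond breaks, a carbon-oxygen single bond becomes a double bond and a carbon-oxygen double bond becomes a single bond; the members of its class, steps that start from two molecules, drawn from a public data set and recomputed here, share this pattern. The class takes in which changing bonds share an atom and leaves out all else in a structure; in size the members go up to 9 non-hydrogen atoms. The left-hand molecule is ethanol, `C[CH2:2][OH:5]`: beside the methyl group, C2 carries O5 and two hydrogens, one of them H2, and O5 carries H5. The right-hand molecule is isobutyraldehyde, `CC(C)[CH:9]=[O:6]`, an aldehyde: beside the isopropyl group, C9 carries one hydrogen and a double bond to O6. Each of the two reacting carbons has one carbon neighbour and one oxygen neighbour. Each oxygen has a single carbon neighbour, C2 for O5 and C9 for O6. Between the two molecules, H2 passes from C2 to C9: C2-H2 breaks and C9-H2 forms. H5 passes from O5 to O6: O5-H5 breaks and O6-H5 forms. C2-O5 rises to a double bond and C9-O6 drops to a single bond. The reacting atoms form a ring of six atoms at the saddle point. New in the products are a carbonyl group at C2 in acetaldehyde, `CC=O`, and a hydroxyl group on C9, now a methylene carbon, in isobutanol, `CC(C)CO`. Counted from the separated molecules: electronic energies, gas phase, geometries from B3LYP-D3(BJ)/def2-SVP throughout. 25.7 kcal/mol at M06-2X/def2-TZVP, 27.1 kcal/mol at ωB97M-V/def2-TZVP: this step's barrier moves by +1.4 kcal/mol between the two. Over 30 steps of the class, computed alike, that change has a median of +1.1 kcal/mol; its middle eight tenths run from +0.3 kcal/mol to +1.7 kcal/mol: this step lies inside that span. An estimate for a next step of the class computed alike: its barrier at M06-2X/def2-TZVP and the class's median on top, 0.8 kcal/mol either way, for the barrier at ωB97M-V/def2-TZVP; eight of ten or more of the counted steps bear that out. With nothing added this step's barriers at M06-2X/def2-TZVP and at ωB97M-V/def2-TZVP lie 1.4 kcal/mol apart; once the median is added the distance is 0.3 kcal/mol (the sum: 26.8 kcal/mol): within the allowance. The 30 steps counted include this step.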